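Look at the board with me and start with what sits where. In the azide `CS(=O)(=O)[N:4]=[N+:6]=[N-:3]`, N4 carries the methylsulfonyl group, N6 stands between the other two nitrogens with a formal plus charge, and N3 is the bare terminal nitrogen with a formal minus charge. In the alkene `CC(=O)[C:8](C)=[CH2:2]`, C2 is a methylene end with two hydrogens, while C8 carries a methyl group and an acetyl group. You have a substituted nitrogen and a bare one, a substituted carbon and a bare one.

How can these ends meet? In two ways. One path, the substituted carbon at terminal nitrogen path, runs like this: `CS(=O)(=O)[N:4]=[N+:6]=[N-:3].CC(=O)[C:8](C)=[CH2:2]>>CC(=O)[C@@:8]1(C)[N:3]=[N:6][N:4](S(C)(=O)=O)[CH2:2]1`. N4-C2 forms and N3-C8 forms, and you arrive at `CC(=O)[C@]1(C)CN(S(C)(=O)=O)N=N1`. The other, the substituted carbon at substituted nitrogen path, crosses the pairing: `CS(=O)(=O)[N:4]=[N+:6]=[N-:3].CC(=O)[C:8](C)=[CH2:2]>>CC(=O)[C@:8]1(C)[N:4](S(C)(=O)=O)[N:6]=[N:3][CH2:2]1`. Here N4-C8 forms and N3-C2 forms, and you arrive at `CC(=O)[C@@]1(C)CN=NN1S(C)(=O)=O`. Each product holds a ring of five atoms, three nitrogens and two carbons, and in each the carbon-carbon double bond of the alkene drops to a single bond, as does the N4-N6 double bond of the azide.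

Two questions stay open. How far have the new bonds come at each transition state? And how high is each barrier?

Take the transition states now. On both paths the reacting atoms form a ring of five atoms, and the carbonyl group on C8 is s-cis. The bond orders are of Wiberg's kind, in the IAO basis and the charges are IAO charges, at B3LYP-D3(BJ)/def2-SVP. How far has the pairing with N3 on the substituted carbon come? N4-C2 has covered 40% of the way to its product bond order at the transition state of the substituted carbon at terminal nitrogen path, and N3-C8 has covered 30% of the way to its product bond order. And with the pairing crossed? N4-C8 has covered 28% of the way to its product bond order at the transition state of the substituted carbon at substituted nitrogen path, and N3-C2 has covered 43% of the way to its product bond order. Where does that put the saddle points? In the calculation, the transition state is early in both paths.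

Now the heights. The level is ωB97M-V/def2-TZVP//B3LYP-D3(BJ)/def2-SVP in the gas phase, the energies are given in electronic energy and a barrier is counted from the separated molecules, unless something else is named. What do you find for the two paths? The barrier in electronic energy above the separated molecules at ωB97M-V/def2-TZVP//B3LYP-D3(BJ)/def2-SVP in the gas phase on the substituted carbon at terminal nitrogen path, 17.2 kcal/mol, and that on the substituted carbon at substituted nitrogen path, 16.7 kcal/mol, are about the same. How wide is the gap? The barrier in electronic energy above the separated molecules at ωB97M-V/def2-TZVP//B3LYP-D3(BJ)/def2-SVP in the gas phase of the substituted carbon at substituted nitrogen path and that of the substituted carbon at terminal nitrogen path lie 0.5 kcal/mol apart, which counts as about the same. As for the verdict, the substituted carbon at substituted nitrogen path and the substituted carbon at terminal nitrogen path lie too close to name a winner.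

What tells the two transition states apart, atom by atom? Look at N4, the nitrogen with the sulfonyl group. The charge on N4 at the transition state of the substituted carbon at substituted nitrogen path, -0.47 e, is more negative than that at the transition state of the substituted carbon at terminal nitrogen path, -0.41 e. And the bare end, N3? The charge on N3 at the transition state of the substituted carbon at terminal nitrogen path, -0.13 e, and that at the transition state of the substituted carbon at substituted nitrogen path, -0.11 e, are about the same. Turn to the carbons. At C8 the calculation has a charge of -0.06 e on C8 at the transition state of the substituted carbon at terminal nitrogen path and a charge of 0.02 e on C8 at the transition state of the substituted carbon at substituted nitrogen path. At C2 you find a charge of -0.20 e on C2 at the transition state of the substituted carbon at terminal nitrogen path and a charge of -0.25 e on C2 at the transition state of the substituted carbon at substituted nitrogen path.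

What of the two products? The reaction energy in electronic energy between the separate, relaxed molecules of the two sides at ωB97M-V/def2-TZVP//B3LYP-D3(BJ)/def2-SVP in the gas phase on the substituted carbon at terminal nitrogen path, -28.0 kcal/mol, and that on the substituted carbon at substituted nitrogen path, -28.6 kcal/mol, are about the same. One last look, at the level that supplied the geometries. The barrier in electronic energy above the separated molecules at B3LYP-D3(BJ)/def2-SVP in the gas phase on the substituted carbon at terminal nitrogen path, 9.4 kcal/mol, is higher than that on the substituted carbon at substituted nitrogen path, 8.1 kcal/mol.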